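How far along its path does the saddle point of this step lie, and where does that place it among the steps of its class?

The groups at the reacting atoms can be read off the equation as drawn: `[CH:2]#[N+:1][NH-:6].CC(C)(C)[CH:7]=[CH2:8]>>CC(C)(C)[C@@H:7]1[NH:6][N:1]=[CH:2][CH2:8]1`. On the alkene, C7 carries a tert-butyl group and one hydrogen, and C8 is a methylene end with two hydrogens and no other group. The tert-butyl group is bonded directly to C7 and stands next to C8. On the other partner, C2 is a terminal carbon with one hydrogen, N1 carries neither hydrogen nor substituent, and N6 carries one hydrogen. These three atoms form an open chain, C2 to N1 to N6, and no carbon group sits on any of them. The formal charges of this partner stand on its two nitrogens, plus on N1 and minus on N6. The alkene and the product are drawn without charges. Of the five reacting atoms, C7 alone bears a group other than hydrogen.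

As drawn, from left to right, this step is a 1,3-dipolar cycloaddition of a nitrile imine to an alkene.

Two bonds form, each joining an end of one molecule to an end of the other. C2-C8 is a new bond between the terminal carbon of the nitrile imine and the methylene end of the alkene. N6-C7 is a new bond between the nitrogen that bears hydrogen and the alkene carbon that bears the tert-butyl group. No bond is drawn as breaking. C2-N1 drops from a triple to a double bond, and C8-C7 drops to a single bond. N1-N6 is drawn as a single bond on both sides of the equation.

The product is a ring of five atoms: C7 is bonded to N6, N6 to N1, N1 to C2 by the double bond, C2 to C8, and C8 to C7. On this ring the tert-butyl group stands on C7, which also keeps its hydrogen. N6 keeps its hydrogen, C2 keeps its hydrogen, C8 keeps its two, and N1 has no substituent. C7 bears four different groups in the product and is drawn with one configuration. At the saddle point the reacting atoms form a ring of five atoms, closed by the two forming bonds.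

Counted from the complex of the two partners, the energies are electronic, at B3LYP-D3(BJ)/def2-SVP in the gas phase; how far a bond has come is measured by the share made of its change in Wiberg bond order from end to end of the path. The barrier comes to 10.8 kcal/mol, the reaction energy to -58.0 kcal/mol. The saddle point has C2-C8 at 2.29 Å (bond order 0.27) and N6-C7 at 2.51 Å (bond order 0.20). At the saddle point the two forming bonds have come 23% of their way on the mean; its class, 273 steps computed alike, has a median of 23%, with eight of ten from 19% to 26%: this step lies inside that span. Of these steps the half with a reaction energy of -56.0 kcal/mol or under has its saddle points at a median of 22%, the other half at 25%: in this class the bonds have come less far at the saddle points of the more downhill steps; this step is of the more downhill half. Its class beside two others computed alike, in the order of their median reaction energies; each gives that median and the median of how far the bonds have come at the saddle points: this step's class, 273 steps: -56.0 kcal/mol, 23%; a [2+2] cycloaddition of two ketenes to a cyclobutane-1,3-dione, 68 steps: -27.8 kcal/mol, 39%; a loss of carbon monoxide from a pyrrole-2,3-dione to an imidoylketene, 49 steps: +39.7 kcal/mol, 75%. Within 4 points of the median of this step's class: there lie eight of ten or more of its steps, and so much a next step of the class has to allow for; less far the more downhill that next step is. At the more reliable ωB97M-V/def2-TZVP the median reaction energy for the loss of carbon monoxide from a pyrrole-2,3-dione to an imidoylketene would be about +31 kcal/mol in place of +39.7 kcal/mol.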